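Let us put the acetyl member on the board and read the atoms around selenium: `CC(=O)c1ccc([Se@:3]([CH2:8][CH3:5])=[O:6])cc1>>[CH2:5]=[CH2:8].CC(=O)c1ccc([Se:3][OH:6])cc1`. Se3 carries O6, the ethyl chain through C8, and a benzene ring. C8 is the methylene carbon on selenium, and next to it stands C5, the methyl end of the chain, which bears H5. Oxygen and that hydrogen therefore belong to the same molecule, and the drawing tells us what has to change between them. H5-O6 forms, H5-C5 breaks and C8-Se3 breaks, while C5-C8 rises to a double bond and Se3-O6 drops to a single bond. On the right of the arrow we have ethylene, `C=C`, and a ring-bearing selenium atom with a hydroxyl group on it, `CC(=O)c1ccc([Se]O)cc1`.

All four members share this chain of events, and the same labels serve for each of them. What differs sits on the ring, para to selenium. Beside the acetyl reactant we write the fluoro member `CC[Se@](=O)c1ccc(F)cc1`, the chloro member `CC[Se@@](=O)c1ccc(Cl)cc1` and the nitro member `CC[Se@@](=O)c1ccc([N+](=O)[O-])cc1`. The varied group stands on a ring carbon, across the ring from the carbon that bears selenium, and it is bonded to none of the reacting atoms. As drawn, the four fall into two pairs. Fluoro and chloro put a single halogen atom on the ring. Acetyl and nitro put on a group that carries oxygen, attached through carbon in the one and through nitrogen in the other.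

Two questions are open. How high is the climb in each member, and which other quantity changes from member to member along with it? Unless something else is named, an energy here is an electronic energy at ωB97M-V/def2-TZVP on geometries from B3LYP-D3(BJ)/def2-SVP in the gas phase, and a barrier is counted from the reactant at its lowest located minimum. In rising order of the barrier in electronic energy above the reactant at its lowest located minimum at ωB97M-V/def2-TZVP//B3LYP-D3(BJ)/def2-SVP in the gas phase: the nitro member, 26.1 kcal/mol, and the acetyl member, 26.4 kcal/mol, and the chloro member, 26.7 kcal/mol, and the fluoro member, 26.9 kcal/mol, about the same. These four values cover a range of 0.8 kcal/mol between the lowest and the highest value of the barrier in electronic energy above the reactant at its lowest located minimum at ωB97M-V/def2-TZVP//B3LYP-D3(BJ)/def2-SVP in the gas phase in the series.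

The reaction energy is the next quantity to set beside those barriers. On the board we write a reaction energy for the acetyl member of 5.1 kcal/mol in electronic energy between the separate, relaxed molecules of the two sides at ωB97M-V/def2-TZVP//B3LYP-D3(BJ)/def2-SVP in the gas phase. Beneath it goes a reaction energy for the fluoro member of 6.1 kcal/mol in electronic energy between the separate, relaxed molecules of the two sides at ωB97M-V/def2-TZVP//B3LYP-D3(BJ)/def2-SVP in the gas phase. Under that stands a reaction energy for the chloro member of 5.7 kcal/mol in electronic energy between the separate, relaxed molecules of the two sides at ωB97M-V/def2-TZVP//B3LYP-D3(BJ)/def2-SVP in the gas phase. The fourth line carries a reaction energy for the nitro member of 4.4 kcal/mol in electronic energy between the separate, relaxed molecules of the two sides at ωB97M-V/def2-TZVP//B3LYP-D3(BJ)/def2-SVP in the gas phase.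

Now the saddle point itself. Where does it sit on the path, and how evenly do the bonds change on the way there? Bond orders are Wiberg bond orders in the IAO basis and charges are IAO charges, at B3LYP-D3(BJ)/def2-SVP. The transition state is central in all four members. The three forming and breaking bonds have made 47% of their change in bond order on average at the transition state of the acetyl member, with a synchronicity of 0.98 at the transition state of the acetyl member. At the transition state of the acetyl member, H5-O6, H5-C5 and C8-Se3 are about equally far along.

Our two halogen rings come next. The three forming and breaking bonds have made 48% of their change in bond order on average at the transition state of the fluoro member, with a synchronicity of 0.98 at the transition state of the fluoro member. At the transition state of the fluoro member, H5-O6, H5-C5 and C8-Se3 are about equally far along. The three forming and breaking bonds have made 48% of their change in bond order on average at the transition state of the chloro member, with a synchronicity of 0.98 at the transition state of the chloro member. At the transition state of the chloro member, H5-O6, H5-C5 and C8-Se3 are about equally far along.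

The nitro ring gets its own lines on the board, taken bond by bond. The three forming and breaking bonds have made 47% of their change in bond order on average at the transition state of the nitro member, with a synchronicity of 0.97 at the transition state of the nitro member. H5-C5 and H5-O6 are about equally far along at the transition state of the nitro member. Turning to the bond on selenium, at the transition state of the nitro member, C8-Se3 and H5-C5 are about equally far along.

One distance remains for us to write down: how long is the new bond to oxygen at the saddle point? The optimised structures have H5-O6 at 1.32 Å at the transition state of the acetyl member and H5-O6 at 1.31 Å at the transition state of the fluoro member. Alongside these we place H5-O6 at 1.31 Å at the transition state of the chloro member and H5-O6 at 1.33 Å at the transition state of the nitro member.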